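On seeing `COC(=O)C[S:8][O:6][CH2:1][C:4]#[CH:2]>>COC(=O)C[S@@:8]([CH:2]=[C:4]=[CH2:1])=[O:6]`, the forecaster thought of a large driving force. As drawn, from left to right, this step is a [2,3]-sigmatropic rearrangement of a propargylic sulfenate to an allenyl sulfoxide.

On the left, S8 carries the methylene that bears the ester group and is bonded to O6, and O6 is bonded to the propargylic carbon C1. C1 is joined to C4, and C4 is joined by a triple bond to the terminal carbon C2. On the right, S8 is bonded to C2 and holds O6 by a double bond, while C2, C4 and C1 form the allene, with its methylene end at C1. The new bond is C2-S8, and C1-O6 is lost. In the drawing, C4-C1 rises to a double bond, O6-S8 rises to a double bond, and the triple bond C2-C4 becomes a double bond. The reacting atoms C1, C4, C2, S8 and O6 form a ring of five atoms at the transition state.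

The forecaster reasoned that a weak sulfenate linkage is traded for the very strong sulfur-oxygen double bond of a sulfoxide. It judged that turning a terminal alkyne into an allene costs only a little. A clearly exothermic step would follow, and that should push the transition state toward the reactant side. The forecaster thought that the ring of reacting atoms is easily reached from a propargyl chain. It argued that the alkyne geometry places C2 favorably and that the product gains stabilization. The forecaster concluded that the barrier should lie under that of a typical allylic version. The breaking carbon-oxygen bond should then be stretched only moderately at the transition state, and the forming carbon-sulfur bond should still be long. The forecaster inferred an early and reactant-like structure.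

The calculation can be followed from the bond that must break. The optimised reactant has a C1-O6 distance of 1.43 Å at the reactant end of the path. The optimised saddle point has a C1-O6 distance of 1.95 Å at the transition state, and the forecast of 1.95 Å for C1-O6 is exactly the calculated value and counts as a hit. Next comes the bond that is being made. The same saddle point shows a C2-S8 distance of 2.31 Å; the forecast of 2.45 Å for C2-S8 is 0.14 Å longer than the calculated value and counts as a hit. At the other end of the step stands a C2-S8 distance of 1.83 Å at the product end of the path.

How far have the bonds come at this point? The charges are IAO charges and the bond orders are of Wiberg's kind, in the IAO basis, at B3LYP-D3(BJ)/def2-SVP. The transition state carries a C2-S8 bond order of 0.41 at the transition state and a C1-O6 bond order of 0.43. Around the ring of reacting atoms, the same structure has a C4-C1 bond order of 1.45, an O6-S8 bond order of 1.16 and a C2-C4 bond order of 2.35. Measured along the change in bond order, C2-S8 has covered 49% of the way to its product bond order, and C1-O6 has covered 55% of the way to its product bond order. On average the two forming and breaking bonds stand at 52% of their change in bond order, with a synchronicity of 0.94 at the transition state. Along the path the bonds change in one stage. As to the position of the saddle point on the path, the blind forecast that the transition state would be early does not hold: the saddle point is central.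

Charges give a second view of the same structures. For the two heteroatoms, the reactant end of the path carries a charge of 0.36 e on S8 at the reactant end of the path and a charge of -0.49 e on O6. At the transition state the same pair carries a charge of 0.72 e on S8 at the transition state and a charge of -0.66 e on O6. For the two carbons at the ends of the allene, the reactant end of the path carries a charge of -0.06 e on C1 at the reactant end of the path and a charge of -0.21 e on C2. At the transition state that pair carries a charge of -0.15 e on C1 at the transition state and a charge of -0.24 e on C2.

What remains is the energy of the path. The level is ωB97M-V/def2-TZVP//B3LYP-D3(BJ)/def2-SVP in the gas phase and the energies are given in electronic energy, unless something else is named; a barrier is counted from the minimum at the reactant end of the path. Between the two ends of the step stands a reaction energy in electronic energy between the minima at the two ends of the path at ωB97M-V/def2-TZVP//B3LYP-D3(BJ)/def2-SVP in the gas phase that comes to -3.7 kcal/mol. For the climb to the saddle point, keeping the structures of the saddle point and of the minima on both sides as B3LYP-D3(BJ)/def2-SVP gave them, the barrier in electronic energy above the minimum at the reactant end of the path in the gas phase is 20.7 kcal/mol at B3LYP-D3(BJ)/def2-SVP, 18.4 kcal/mol at B3LYP-D3(BJ)/6-31G(d), 15.0 kcal/mol at B3LYP-D3(BJ)/def2-TZVP, 26.8 kcal/mol at M06-2X/6-31G(d) and 21.8 kcal/mol at ωB97M-V/def2-TZVP. The blind forecast of 19.0 kcal/mol for the barrier in electronic energy above the minimum at the reactant end of the path at ωB97M-V/def2-TZVP//B3LYP-D3(BJ)/def2-SVP in the gas phase lies 2.8 kcal/mol under the calculated value.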